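`CC(=O)[C:2]#[N+:6][O-:5].COC[C:3](C(F)F)=[O:9]`

An acetyl group sits directly on C2 of `CC(=O)[C:2]#[N+:6][O-:5]`. C2 is the carbon end of a linear chain of three atoms, C2, N6 and O5: C2 is triply bonded to N6, N6 bears the formal positive charge and O5, at the other end, bears the formal negative charge. In `COC[C:3](C(F)F)=[O:9]` the carbonyl carbon C3 bears a methoxymethyl group and a difluoromethyl group, and O9 is its carbonyl oxygen. The two molecules combine to `COC[C@:3]1(C(F)F)[O:5][N:6]=[C:2](C(C)=O)[O:9]1`.

As drawn, from left to right, this step is a 1,3-dipolar cycloaddition of a nitrile oxide to a carbonyl group.

Which atoms of the two molecules become bonded? The two ends of the chain meet the two atoms of the carbonyl group, crosswise by element: the carbon end binds the oxygen, and the oxygen end binds the carbon. Two bonds form, C2-O9 and O5-C3.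

What becomes of the multiple bonds? C2-N6, a triple bond in the reactant as drawn, is a double bond in the product. O9-C3 drops to a single bond. The formal charges on N6 and O5 are gone from the product as drawn.

Which groups stay as they are? The acetyl group remains on C2, with its own carbonyl group intact. The methoxymethyl and difluoromethyl groups remain on C3. None of the atoms in these three groups carries a label of the reaction.

What is new in the product? A five-membered ring closes, running through C3, O5, N6, C2 and O9. C3 now bears the two ring oxygens O5 and O9 beside its two groups, and it is drawn as a stereocentre. C2 now bears O9, the acetyl group and its double bond to N6.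

What do the reacting atoms form at the saddle point? They form a ring of five atoms.

In this class two molecules meet at the saddle point; level, geometries and harmonic frequencies: B3LYP-D3(BJ)/def2-SVP; ideal gases, 298.15 K, 1 atm each; barriers count from the separated molecules. From electronic to Gibbs free energy a barrier adds three changes: zero-point energy, thermal enthalpy, and entropy times minus the temperature. 6.0 kcal/mol in electronic energy, 20.8 kcal/mol in free energy: a correction of +14.8 kcal/mol. Two molecules become one unit at the saddle point, so free motion turns into vibration: the entropy term alone comes to +14.5 kcal/mol. 47 reactions of the class are counted: their median correction is +13.7 kcal/mol, and four of five run from +12.7 kcal/mol to +14.8 kcal/mol; here it lies at the upper end of that range. For a further reaction of the class: its electronic barrier plus 13.7 kcal/mol, margin 1.1 kcal/mol: enough in at least four of five counted reactions. 6.0 kcal/mol plus 13.7 kcal/mol makes 19.7 kcal/mol; computed: 20.8 kcal/mol; the gap, 1.1 kcal/mol, lies inside the margin.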